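In the reactant, `CS/[CH:1]=[CH:7]/[CH2:6][O:8][CH:9]=[CH2:3]`, a methylthio group sits on C1, which also carries one hydrogen and is joined by a double bond to C7. C7 carries one hydrogen as well and is bonded through a single bond to C6, a methylene carbon. The sulfur and C6 are drawn trans across that double bond. C6 is bonded to the ether oxygen O8, and the other side of O8 is held by C9, a carbon with one hydrogen that is joined by a double bond to C3, a bare methylene end. The molecule is thus an open-chain ether with six reacting atoms in a row, C1, C7, C6, O8, C9 and C3, and the one substituent on any of them, hydrogen aside, is the methylthio group on C1.

In the step drawn, C3-C1 forms, joining the two ends of that row, and O8-C6 breaks. The reacting atoms form a ring of six atoms in the transition state, with the shape of a chair. Around that ring, C9-O8 rises to a double bond, C6-C7 rises to a double bond, C3-C9 drops to a single bond and C7-C1 drops to a single bond.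

The product, `[CH2:6]=[CH:7][C@@H:1]([CH2:3][CH:9]=[O:8])SC`, is an aldehyde: O8 is now the carbonyl oxygen on C9, which keeps its hydrogen, and C3, still a methylene carbon, links C9 to C1. The methylthio group stays on C1, which now bears four different groups, namely sulfur, hydrogen, C3 and C7, and is drawn as a stereocentre with a defined configuration. C7 and C6 make up a vinyl group on C1, with C6 as its methylene end. The sulfur, on an alkene carbon in the reactant, stands on a saturated carbon in the product, next to both the vinyl group and the chain that ends in the aldehyde.

As drawn, this reaction is a Claisen-type [3,3]-sigmatropic rearrangement of an allyl vinyl or allyl aryl ether, sulfide or amine; a card of that class is counted over 55 such reactions that we have computed ourselves, each with a path that joins its two ends; all of them are computed here along the path that passes through a chair-shaped saddle point, start from a 6-substituted allyl vinyl ether, and vary in the (E) group on the end carbon of the allyl part. At ωB97M-V/def2-TZVP//B3LYP-D3(BJ)/def2-SVP in the gas phase, all energies are electronic; a barrier counts from the minimum at the reactant end of the path. The card's median barrier is 31.7 kcal/mol, and eight of ten of its barriers lie between 31.0 kcal/mol and 32.4 kcal/mol. With each member left out in turn, the median of the others misses its barrier by 0.4 kcal/mol on the mean and comes within two kcal/mol for 100% of them. The card's estimate for this reaction, made without it, comes to 31.7 kcal/mol. The barrier from the calculation itself is 33.1 kcal/mol. This barrier lies over the upper end of the span in which eight of ten of the card's barriers lie. At 1.4 kcal/mol too low, the estimate's miss is larger than the card's mean error of 0.4 kcal/mol. At the saddle point, for C3-C1 eight of ten of the card's reactions have 2.33 Å to 2.39 Å, the card estimates 2.37 Å, and the calculation gives 2.38 Å; for O8-C6 eight of ten of the card's reactions have 1.92 Å to 2.02 Å, the card estimates 1.97 Å, and the calculation gives 2.02 Å. By how far its bonds have changed, this is a central transition state.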